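Start with what is drawn: `FC=[C:6]=[O:3].CC(C)[CH:5]=[C:1]=O>>CC(C)[C@H:5]1/[C:6](=C\F)[O:3][C:1]1=O`. On the left stand two ketenes. An isopropyl group sits on C5, next to C1 of its ketene. A fluorine sits on the carbon next to C6 of the other ketene, and C6 carries O3. As drawn, from left to right, this step is a [2+2] cycloaddition of two ketenes to a 4-alkylidene beta-lactone (the diketene type). C5-C6 forms, and C1-O3 closes the ring. C5-C1 drops to a single bond. C6-O3 drops to a single bond. The product carries a four-membered ring, and the carbon bearing the fluorine stays outside that ring on a double bond.

The forecaster reasoned that the isopropyl group would make C5 a better nucleophile. It reasoned that the fluorine would make C6 more electrophilic. The forecaster pictured C5 attacking C6 and O3 closing onto C1 later in the same step. The forecaster thought that this uneven path would avoid the symmetry problems of a true alkene cycloaddition. The isopropyl group should add a little to the barrier. The forecaster expected the strong new carbon-oxygen single bond to make the conversion exothermic despite the cost of the four-membered ring.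

How high is the climb? Unless something else is named, an energy here is an electronic energy at ωB97M-V/def2-TZVP on geometries from B3LYP-D3(BJ)/def2-SVP in the gas phase, and a barrier is counted from the separated molecules. The calculation finds a barrier of 8.1 kcal/mol in electronic energy above the separated molecules at ωB97M-V/def2-TZVP//B3LYP-D3(BJ)/def2-SVP in the gas phase for this saddle point. On the climb itself, the blind forecast of 22.0 kcal/mol for the barrier in electronic energy above the separated molecules at ωB97M-V/def2-TZVP//B3LYP-D3(BJ)/def2-SVP in the gas phase came out 13.9 kcal/mol too high.

The reactant end of the path is a starting point of its own, and from there the calculation shows a barrier of 11.4 kcal/mol in electronic energy above the complex of the two partners at ωB97M-V/def2-TZVP//B3LYP-D3(BJ)/def2-SVP in the gas phase. The same two starting points can also be set side by side on the method used for the geometries. Counted from the complex of the two partners the barrier in electronic energy at B3LYP-D3(BJ)/def2-SVP in the gas phase is 5.7 kcal/mol higher than counted from the separated molecules. Keep basis-set superposition in mind: with a double-zeta basis, partners that sit close use each other's basis functions, so the complex and the saddle point both come out a few kcal/mol too low relative to the separated molecules.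

What about the method used for the energy? Keeping the structures of the saddle point and of the minima on both sides as B3LYP-D3(BJ)/def2-SVP gave them, the barrier in electronic energy above the separated molecules in the gas phase is 5.6 kcal/mol at B3LYP-D3(BJ)/def2-SVP, 9.8 kcal/mol at B3LYP/6-31G(d), 4.1 kcal/mol at B3LYP-D3(BJ)/6-31G(d), 8.0 kcal/mol at ωB97X-D/6-311+G(d,p) and 8.1 kcal/mol at ωB97M-V/def2-TZVP. Taking one shift at a time, set against B3LYP-D3(BJ)/def2-SVP, B3LYP/6-31G(d)//B3LYP-D3(BJ)/def2-SVP raises the barrier, counted from the separated molecules, by 4.1 kcal/mol, both in electronic energy in the gas phase. Next, set against B3LYP-D3(BJ)/def2-SVP, B3LYP-D3(BJ)/6-31G(d)//B3LYP-D3(BJ)/def2-SVP lowers the barrier, counted from the separated molecules, by 1.6 kcal/mol, both in electronic energy in the gas phase. Then, set against B3LYP-D3(BJ)/def2-SVP, ωB97X-D/6-311+G(d,p)//B3LYP-D3(BJ)/def2-SVP raises the barrier, counted from the separated molecules, by 2.4 kcal/mol, both in electronic energy in the gas phase.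

Where does the step lead? The step shows a reaction energy in electronic energy between the minima at the two ends of the path at ωB97M-V/def2-TZVP//B3LYP-D3(BJ)/def2-SVP in the gas phase that comes to -39.5 kcal/mol. The calculation gives a reaction energy in electronic energy between the minima at the two ends of the path at B3LYP-D3(BJ)/def2-SVP in the gas phase that comes to -37.4 kcal/mol. The two sides show a reaction energy in electronic energy between the separate, relaxed molecules of the two sides at ωB97M-V/def2-TZVP//B3LYP-D3(BJ)/def2-SVP in the gas phase that comes to -42.5 kcal/mol. The blind forecast of -28.0 kcal/mol for the reaction energy in electronic energy between the separate, relaxed molecules of the two sides at ωB97M-V/def2-TZVP//B3LYP-D3(BJ)/def2-SVP in the gas phase came out 14.5 kcal/mol too high.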